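Which bonds change in this step, and what does its barrier come to in two kinds of calculation? The step as drawn is `N[C:7](=O)[O:8]O.C[CH:2]=[CH2:3]>>C[C@H:2]([O:8]O)[CH2:3][C:7](N)=O`. The steps of one class all share one pattern of changing bonds between the same elements; in this step a carbon-carbon bond forms, a carbon-oxygen bond forms, a carbon-oxygen bond breaks and a carbon-carbon double bond becomes a single bond; the members are steps that start from two molecules, taken from a public data set and computed anew. In the steps of one class the same bonds change and the same ones share an atom; the members have at most 10 non-hydrogen atoms.

C7 is a carbonyl carbon with no hydrogen on it: its three neighbours are the nitrogen of an amino group, the carbonyl oxygen and the peroxy oxygen O8. O8 in turn carries a hydroxyl group. The partner is propene, in which C2 bears a methyl group and one hydrogen, and C3 is the methylene end of the double bond. Two bonds form in this step and one breaks. C3-C7 forms, joining the methylene end of propene to the carbonyl carbon. C2-O8 forms, joining the methyl-bearing end to the peroxy oxygen. C7-O8 breaks, so the peroxy oxygen passes from the carbonyl carbon to C2. C2-C3 drops to a single bond. At the saddle point the reacting atoms C2, C3, C7 and O8 make up a ring of four atoms. New in the product is a hydroperoxy group on C2, which now bears the methyl group, one hydrogen, O8 and C3 and is a stereocentre as drawn. C3 now bears C7, the carbon of a primary amide.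

Both barriers are electronic energies in the gas phase, counted from the separated molecules, on geometries from B3LYP-D3(BJ)/def2-SVP. The barrier of this step: 49.0 kcal/mol at B3LYP-D3(BJ)/def2-SVP; 54.1 kcal/mol at ωB97M-V/def2-TZVP; the move, +5.1 kcal/mol. Eight of ten of the 179 steps of its class computed alike show a move between +2.7 kcal/mol and +9.2 kcal/mol, with a median of +5.3 kcal/mol: this step lies inside that span. What carries over to a next step computed alike is the barrier at B3LYP-D3(BJ)/def2-SVP plus the class's median, with an allowance of 3.9 kcal/mol, as an estimate of the barrier at ωB97M-V/def2-TZVP: in the class itself that held for eight of ten or more of the steps. Two distances for this step: 5.1 kcal/mol between its barriers at B3LYP-D3(BJ)/def2-SVP and at ωB97M-V/def2-TZVP as they stand, 0.2 kcal/mol once the median is added (54.3 kcal/mol): the latter is within the allowance. This step is one of the 179 steps counted.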